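The forecaster had the two structures, the bonds that change, the level and the medium before it; it had no number of the calculation, neither an energy nor a length. The reaction as drawn is `C1CC1[N+:3](=[CH2:9])[O-:7].CN(C)[C:6]#[C:5]C>>CN(C)[C:6]1=[C:5](C)[O:7][N:3](C2CC2)[CH2:9]1`. The step drawn here, read from left to right, is a 1,3-dipolar cycloaddition of a nitrone to an alkyne. Partner A is `[CH2:9]=[N+:3]([O-:7])C1CC1`, which bears N3, O7 and C9, and partner B is `C[C:5]#[C:6]N(C)C`, which bears C5 and C6. In partner A, N3 carries the cyclopropyl group, a positive formal charge and a double bond to C9, and O7 carries a negative formal charge. In partner B, C6 carries the dimethylamino group and C5 carries the methyl group, with a triple bond between these two carbons. Two bonds form, C9-C6 and O7-C5, and C9-N3 drops to a single bond. The product is a ring of five atoms, N3, O7, C5, C6 and C9, with a double bond between C5 and C6 and neither formal charge remaining.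

The forecaster reasoned that the dimethylamino group would polarise the triple bond, leaving C5 the electron-rich end and C6 the electron-poor end. It reasoned that the pairing drawn would set an electrophilic carbon on an electrophilic carbon and a nucleophilic oxygen on a nucleophilic carbon. The forecaster judged this electronic match poor in either direction of electron flow, and it expected the barrier to reflect a reduced gain from charge transfer. The forecaster argued that a linear alkyne and a strongly downhill reaction should give an early transition state with both forming bonds long. It expected C9-C6 to be the shorter of the two at the saddle point, since that carbon terminus should be the more polarisable. The forecaster expected O7-C5 to be the longer bond.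

Now the calculation. The setting, unless another is named: free energy (low modes after Grimme, 1 M), ωB97M-V/def2-TZVP//B3LYP-D3(BJ)/def2-SVP, the gas phase, with a barrier measured from the complex of the two partners. How high is the climb? The barrier in free energy (low modes after Grimme, 1 M) above the complex of the two partners in the gas phase, always with the saddle point and the minima on both sides as optimised at B3LYP-D3(BJ)/def2-SVP, comes to 21.0 kcal/mol at B3LYP-D3(BJ)/def2-SVP, 21.9 kcal/mol at B3LYP/6-31G(d), 24.7 kcal/mol at M06-2X/6-311+G(d,p), 22.8 kcal/mol at M06-2X/6-31G(d) and 23.8 kcal/mol at ωB97M-V/def2-TZVP. The blind forecast of 17.0 kcal/mol for the barrier in free energy (low modes after Grimme, 1 M) above the complex of the two partners at ωB97M-V/def2-TZVP//B3LYP-D3(BJ)/def2-SVP in the gas phase came out 6.8 kcal/mol too low. Next comes a reaction energy of -35.6 kcal/mol between the minima at the two ends of the path, in free energy (low modes after Grimme, 1 M) at ωB97M-V/def2-TZVP//B3LYP-D3(BJ)/def2-SVP in the gas phase. On the frontier orbitals, the gap from the HOMO of partner A to the LUMO of partner B at B3LYP-D3(BJ)/def2-SVP, 7.6 eV, is larger than the gap from the HOMO of partner B to the LUMO of partner A at B3LYP-D3(BJ)/def2-SVP, 4.5 eV. The path runs in one stage.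

The ring bonds are the next question. The finished ring carries C9-C6 measuring 1.52 Å at the product end of the path and O7-C5 measuring 1.39 Å. The optimised saddle point has C9-C6 measuring 2.22 Å at the transition state. The forecast of 2.20 Å for C9-C6 came out 0.02 Å too short, which counts as a hit. At the oxygen end, the same structure has O7-C5 measuring 2.16 Å. The forecast of 2.40 Å for O7-C5 came out 0.24 Å too long. The guess that C9-C6 would be the shorter of the two forming bonds does not hold: at this saddle point O7-C5 is the shorter.

What remains is the electronic look of the saddle point. Charges are IAO charges and bond orders are Wiberg bond orders in the IAO basis, at B3LYP-D3(BJ)/def2-SVP. The methylene carbon starts with a charge of -0.26 e on C9 at the reactant end of the path, and the saddle point shows a charge of -0.19 e on C9 at the transition state. The oxygen atom pairs a charge of -0.52 e on O7 at the reactant end of the path with a charge of -0.45 e on O7 at the transition state. Between the partners, the calculation divides the charge as a net charge of 0.01 e on partner A at the transition state and a net charge of -0.01 e on partner B at the transition state. The bond order of C9-C6 at the transition state, 0.33, and that of O7-C5, 0.28, are about the same. The bonds within the two partners show a C9-N3 bond order of 1.39 at the transition state, a C6-C5 bond order of 2.32 and an N3-O7 bond order of 1.23. On average the two forming bonds stand at 31% of their change in bond order. The blind forecast that the transition state would be early holds: the saddle point is early.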